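Look at what you can read off the drawing, `Clc1cccc([C:5]2=[CH:4][C@@H:1]([SiH3:6])[CH:3]=[CH:9]2)c1>>Clc1cccc([C:5]2=[CH:9][C@H:3]([SiH3:6])[CH:1]=[CH:4]2)c1`: a silyl group sits on C1, beside a hydrogen, and the ring neighbours of C1 are C3 and C4. As drawn, from left to right, this step is a [1,5]-sigmatropic shift of a silyl group around a cyclopentadiene ring.

What is the reactant? It is a five-membered carbon ring with two double bonds, C5-C4 and C3-C9, and one saturated carbon, C1, which is a stereocentre. The silicon, Si6, carries three hydrogens besides its bond to C1. C3, C4 and C9 each carry one hydrogen. And C5? It bears a phenyl ring with a chlorine atom meta to the point of attachment, and it stands two bonds from C1 through C4 and two bonds from C3 through C9.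

Which bonds change? Si6-C1 breaks and Si6-C3 forms, so the silyl group passes from one ring carbon to its neighbour. The double bonds of the ring change places as well: C3-C9 drops to a single bond, C5-C4 drops to a single bond, C1-C4 rises to a double bond and C9-C5 rises to a double bond.

What is new in the product? C3 is now the saturated carbon and the stereocentre, bearing the silyl group and a hydrogen, while C1 bears one hydrogen and belongs to a double bond. Put the plain drawings side by side, `[SiH3][C@H]1C=CC(c2cccc(Cl)c2)=C1` and `[SiH3][C@@H]1C=CC(c2cccc(Cl)c2)=C1`: they have the same connectivity and opposite senses at the stereocentre, so the product is the mirror image of the reactant.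

Electronic energies in the gas phase, barriers from the reactant at its lowest located minimum; both levels on geometries from B3LYP-D3(BJ)/def2-SVP. This step's barrier is 14.7 kcal/mol at B3LYP/def2-SVP and 14.3 kcal/mol at B3LYP-D3(BJ)/def2-SVP: it moves by -0.4 kcal/mol. Its class, 212 steps computed alike, has a median of -0.4 kcal/mol for that change, with eight of ten from -1.1 kcal/mol to +0.4 kcal/mol: this step lies inside that span. A small median move, -0.4 kcal/mol: on a next step of this class computed alike allow for 0.8 kcal/mol around the barrier at B3LYP/def2-SVP with the median added: so near the sum came to the barrier at B3LYP-D3(BJ)/def2-SVP in eight of ten or more of these steps. For this step the sum is 14.3 kcal/mol and the barrier at B3LYP-D3(BJ)/def2-SVP 14.3 kcal/mol: 0.0 kcal/mol apart, within the allowance.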